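Which groups sit on the reacting atoms? The reaction as drawn tells: `CC(=O)[N-:2]/[N+:4](C)=[N:1]/C.CC(=O)O[CH:3]=[CH2:9]>>CC(=O)O[C@H:3]1[N:2](C(C)=O)[N:4](C)[N:1](C)[CH2:9]1`.

As drawn, from left to right, this step is a 1,3-dipolar cycloaddition of an azimine to an alkene.

What does the azimine carry? Its chain of three nitrogens runs N2, N4, N1. N2, at one end, bears the acetyl group and the formal negative charge. N4, in the middle, bears a methyl group and the formal positive charge. N1, at the other end, bears a methyl group and is drawn with a double bond to N4, while N2 is joined to N4 by a single bond.

What does the alkene carry? It is vinyl acetate. C3 bears the acetoxy group, through its oxygen, and one hydrogen. C9 is the unsubstituted methylene end, and a double bond joins C3 and C9.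

Which atoms pair up? Each end of the nitrogen chain meets one alkene carbon: N1 meets C9, and N2 meets C3. The nitrogen with the acetyl group is joined to the carbon with the acetoxy group. Two new bonds form, N1-C9 and N2-C3.

What becomes of the drawn double bonds? N1-N4 drops to a single bond, and C9-C3 drops to a single bond. N4-N2 is drawn single on both sides of the arrow.

What is new in the product? It has a saturated ring of five atoms, three nitrogens in a row and two carbons, and it bears no formal charge.

At the saddle point the reacting atoms form a ring of five atoms, and the transition state is exo.

Geometries from B3LYP-D3(BJ)/def2-SVP; on them electronic energies in the gas phase, barriers from the separated molecules. 6.1 kcal/mol at B3LYP-D3(BJ)/def2-SVP, 11.7 kcal/mol at B3LYP-D3(BJ)/def2-TZVP: this step's barrier moves by +5.6 kcal/mol between the two. Eight of ten of the 154 steps of its class computed alike show a move between +4.5 kcal/mol and +7.8 kcal/mol, with a median of +6.4 kcal/mol: this step lies inside that span. The barrier at B3LYP-D3(BJ)/def2-SVP with the class's median added came within 1.9 kcal/mol of the barrier at B3LYP-D3(BJ)/def2-TZVP in eight of ten or more of these steps: allow for as much on a next step of the class. Held against this step: the sum, 12.5 kcal/mol, lies 0.8 kcal/mol from the barrier at B3LYP-D3(BJ)/def2-TZVP, 11.7 kcal/mol: inside the allowance.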